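What the forecaster had in front of it in this case was limited: the structures, the bonds that change, the level, the medium and the question asked. It had no energy, no distance, no bond order and no charge from the calculation. What it could not see was how high the step stands, how far boron lies from its two carbons at the top of the path, or how the charges sit there. The reaction as drawn is `C[B:1](C)[CH2:5]/[CH:8]=[CH:3]/CC#N>>C[B:1](C)[C@H:3](CC#N)[CH:8]=[CH2:5]`.

The step drawn here, read from left to right, is a 1,3-borotropic shift of an allylboron compound.

Some things can be read off the drawing without any calculation. On the left, boron carries two methyl groups and is bonded to C5. C5 is joined to C8, and C8 is double-bonded to C3, which carries a short chain ending in the cyano group. On the right, boron sits on C3 and C5 has become a methylene end. B1-C3 forms and B1-C5 breaks, while C5-C8 rises to a double bond and C8-C3 drops to a single bond. The methyl groups and the cyano chain keep their connections.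

From these structures alone, one would expect a cyclic rearrangement in which the empty orbital on boron would engage the alkene as the old bond loosened. The forecaster pictured boron bridging both termini at once. It reasoned that the two methyl groups would leave boron electron-poor enough for that contact. The forecaster argued that well-matched bond making and bond breaking should make the shift easy. It thought the chain on C3 would reduce electron density at the alkene terminus and nudge the barrier up slightly. The forecaster judged the step to be nearly thermoneutral with a slight uphill bias. It concluded that the transition state should be central. The forecaster also guessed a length for each of the two boron bonds and a height for the barrier, with B1-C3 a touch longer than B1-C5.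

The calculation starts with the shape of the route from one structure to the other. The path runs in one stage.

How high is the step? For the energies that follow, barriers are counted from the minimum at the reactant end of the path; unless something else is named they are given in electronic energy, in the gas phase, at ωB97M-V/def2-TZVP//B3LYP-D3(BJ)/def2-SVP. Keeping the structures of the saddle point and of the minima on both sides as B3LYP-D3(BJ)/def2-SVP gave them, the barrier in electronic energy above the minimum at the reactant end of the path in the gas phase is 14.8 kcal/mol at B3LYP-D3(BJ)/def2-SVP, 14.9 kcal/mol at B3LYP-D3(BJ)/6-31G(d), 9.6 kcal/mol at M06-2X/6-31G(d), 11.0 kcal/mol at M06-2X/def2-TZVP and 12.5 kcal/mol at ωB97M-V/def2-TZVP. The blind forecast of 16.0 kcal/mol for the barrier in electronic energy above the minimum at the reactant end of the path at ωB97M-V/def2-TZVP//B3LYP-D3(BJ)/def2-SVP in the gas phase was 3.5 kcal/mol too high.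

Going from the gas phase to the SMD (solvation model based on density) continuum model of acetonitrile at B3LYP-D3(BJ)/def2-SVP, in electronic energy, moves the barrier, counted from the reactant at its lowest located minimum, by 0.5 kcal/mol, which counts as about the same. Going from the gas phase to the SMD (solvation model based on density) continuum model of toluene at B3LYP-D3(BJ)/def2-SVP, in electronic energy, moves the barrier, counted from the reactant at its lowest located minimum, by 0.0 kcal/mol, which counts as about the same.

Now the geometry of the two bonds to boron, beginning with the one that is lost. Boron starts out on C5, with a B1-C5 distance of 1.59 Å at the reactant end of the path. The optimised structure at the top of the path has a B1-C5 distance of 1.83 Å at the transition state. The forecast of 2.12 Å for B1-C5 was 0.29 Å too long.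

On the side of the new bond, the same structure has a B1-C3 distance of 1.82 Å. The forecast of 2.22 Å for B1-C3 was 0.40 Å too long. The path ends with a B1-C3 distance of 1.60 Å at the product end of the path.

Distances alone leave the electronic side of the step open. For that side, charges are IAO charges and bond orders are Wiberg bond orders in the IAO basis, at B3LYP-D3(BJ)/def2-SVP. Atom by atom, the calculation places a charge of 0.36 e on B1 at the reactant end of the path and a charge of 0.18 e on B1 at the transition state. The methylene end has a charge of -0.38 e on C5 at the reactant end of the path and a charge of -0.31 e on C5 at the transition state. The receiving terminus shows a charge of -0.15 e on C3 at the reactant end of the path and a charge of -0.16 e on C3 at the transition state.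

How far have the bonds come at the top of the path? The two bonds to boron stand with B1-C3 with a bond order of 0.59 and B1-C5 with a bond order of 0.58. The carbon chain has C5-C8 with a bond order of 1.29 and C8-C3 with a bond order of 1.25. B1-C3 has covered 61% of the way to its product bond order, and B1-C5 has covered 42% of the way to its product bond order. B1-C3 is further along than B1-C5 at the transition state. On average the two forming and breaking bonds stand at 51% of their change in bond order at the transition state. As for the position of the saddle point on the path, the blind forecast that the transition state would be central holds: the saddle point is central.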